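`[C@@H]([CH2:1]N(C)c1[nH]cnc2ncnc-21)(CN1CCN(CC1)C(c1ccc(cc1)F)c1ccc(cc1)F)O.c12C(=O)N(C(c1cccc2)=O)[O:9]`

Where does H1 stand at the transition state of this step: `[C@@H]([CH2:1]N(C)c1[nH]cnc2ncnc-21)(CN1CCN(CC1)C(c1ccc(cc1)F)c1ccc(cc1)F)O.c12C(=O)N(C(c1cccc2)=O)[O:9]>>[C@@H]([CH:1]N(c1c2-c(nc[nH]1)ncn2)C)(CN1CCN(CC1)C(c1ccc(cc1)F)c1ccc(F)cc1)O.c12ccccc1C(N([OH:9])C2=O)=O`? This is a hydrogen atom transfer to the phthalimide N-oxyl radical. We begin by reading the drawing. H1 sits on C1, a methylene carbon with two neighbours: the nitrogen that carries the methyl group and the fused ring system, and the carbon that bears the hydroxyl group. O9 is the oxygen on the ring nitrogen of the phthalimide oxyl, and that nitrogen has a carbonyl group on each side. The bond C1-H1 breaks and H1-O9 forms. In the product, C1 keeps one hydrogen and carries the unpaired electron, and O9 carries the former H1. That leaves us with some plain questions. Does H1 stand nearer to C1 or to O9 at the saddle? How high does that structure lie in energy? Where does the step finish? The transition state has 1.31 Å for H1-O9 and 1.27 Å for C1-H1. How long are these two bonds in the outer pictures? The computation returns C1-H1 measuring 1.10 Å at the reactant end of the path and H1-O9 measuring 0.98 Å at the path's end. Now we turn to the energy. To fix our terms, gas-phase electronic energy is meant, measured from the partners' complex. The origin of both geometries and energies is a neural network potential, OrbMol v2. The potential imitates ωB97M-V/def2-TZVPD. A small network taught on similar steps at the potential's target DFT level corrected the electronic energies. How high is the climb? The calculation gives a barrier that comes to 18.4 kcal/mol. And where does the step finish? As computed, it comes with a reaction energy of 7.8 kcal/mol between the path's two minima, with the products together as one complex. Just one starting conformer and arrangement of the partners was followed. Zero-point energy is left out of the electronic energies, and a hydrogen moves in this step. Not drawn is a hydrogen bond at the saddle point and at the end, from a hydrogen on nitrogen that stays on its atom to a carbonyl oxygen (three bonds from O9). A hydrogen bond that is not drawn joins a hydrogen on nitrogen of the substrate that stays on its atom to O9 at the start.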